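`C[c:3]1[n:1][n:2][n:7](-c2cccc(OC(F)(F)F)c2)[n:9]1`

What becomes of the ring of this tetrazole in the step below, which bonds change, and how high is the barrier?

Let us start with what sits on the atoms that react. The reactant is a five-membered ring of four nitrogens and one carbon. That one carbon is C3, and it carries a methyl group. N7 carries a phenyl ring, and this phenyl ring has a trifluoromethoxy group meta to N7. The other three ring atoms, N1, N2 and N9, carry no substituent at all. Going round the ring from C3, you meet N1, N2, N7, N9 and then C3 again, so N9 is the neighbour of both substituted atoms, and N1 and N2 are bonded to each other.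

Here is the step as drawn: `C[c:3]1[n:1][n:2][n:7](-c2cccc(OC(F)(F)F)c2)[n:9]1>>C[C:3]#[N+:9][N-:7]c1cccc(OC(F)(F)F)c1.[N:1]#[N:2]`.

As drawn, from left to right, this step is a loss of dinitrogen from a 2,5-disubstituted tetrazole to a nitrile imine.

Now follow the labels across the arrow. Two ring bonds break: C3-N1 and N7-N2. Every bond within the methyl group and the substituted phenyl ring is drawn the same on both sides. N1 and N2 leave the ring as a small molecule of their own, dinitrogen, in which N2-N1 is drawn as a triple bond. The other product is an open chain that runs from C3 through N9 to N7: C3 keeps its methyl group and now has a triple bond to N9, as drawn in C3-N9, N9 bears a formal positive charge, and N7, which keeps the substituted phenyl ring, bears a formal negative charge.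

Counted from the minimum at the reactant end of the path: electronic energies, gas phase, geometries from B3LYP-D3(BJ)/def2-SVP throughout. The barrier of this step: 38.1 kcal/mol at B3LYP-D3(BJ)/def2-SVP; 34.6 kcal/mol at B3LYP-D3(BJ)/def2-TZVP; the move, -3.5 kcal/mol. In its class, 40 steps computed alike, the same change comes to -3.4 kcal/mol in the median and to between -3.6 kcal/mol and -3.3 kcal/mol in eight of ten: this step lies inside that span. What to allow for on a next step of this class computed alike: 0.2 kcal/mol around the barrier at B3LYP-D3(BJ)/def2-SVP with the class's median added, as in eight of ten or more of these steps. On this step itself 38.1 kcal/mol with the median added gives 34.7 kcal/mol, 0.1 kcal/mol from the 34.6 kcal/mol at B3LYP-D3(BJ)/def2-TZVP: within that allowance.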